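Bonds to make and break in `C/[N:3]=[C:5](\C)[O:7][c:2]1cccc(C2CC2)c1>>C[N:3]([C:5](C)=[O:7])[c:2]1cccc(C2CC2)c1`: C2-N3 forms and C2-O7 breaks. As drawn, from left to right, this step is a Chapman rearrangement.

Start with the reactant, `C/[N:3]=[C:5](\C)[O:7][c:2]1cccc(C2CC2)c1`, an aryl imidate. It has a benzene ring with a three-atom chain attached through oxygen. Reading outward from the ring: C2 is the ring carbon, O7 is bonded to it, C5 comes next, and N3 stands at the end. C5 has a single bond to O7 and a double bond to N3, and it carries a methyl group. N3 carries a methyl group of its own, so the nitrogen has two neighbours, C5 and that methyl carbon.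

C2 has no hydrogen: its bonds go to its two ring neighbours and to O7. The only other substituent on the benzene ring is a cyclopropyl group, placed meta to C2. The benzene ring has six carbons and the cyclopropyl ring has three, and neither ring contains any bond on the list of changes.

The four reacting atoms lie in the sequence C2, O7, C5, N3, with N3 three bonds away from C2. The new bond joins the two ends of this sequence. No atom enters or leaves, so reactant and product are isomers. In the same step, O7-C5 rises to a double bond and C5-N3 drops to a single bond.

In the product, `C[C:5](=[O:7])[N:3](C)[c:2]1cccc(C2CC2)c1`, a tertiary amide, N3 bears three carbons: C2, C5 and its methyl carbon. O7 is now the carbonyl oxygen on C5.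

Both barriers are electronic energies in the gas phase, counted from the reactant at its lowest located minimum, on geometries from B3LYP-D3(BJ)/def2-SVP. Between B3LYP/def2-SVP and B3LYP-D3(BJ)/def2-SVP this step's barrier moves by +0.2 kcal/mol: from 41.0 kcal/mol to 41.2 kcal/mol. Eight of ten of the 102 steps of its class computed alike show a move between -1.2 kcal/mol and +0.2 kcal/mol, with a median of -0.3 kcal/mol: this step lies at the upper edge of that span. Between B3LYP/def2-SVP and B3LYP-D3(BJ)/def2-SVP the class's median move is small, -0.3 kcal/mol: on a next step of this class computed alike it is the allowance that counts: 0.9 kcal/mol around the barrier at B3LYP/def2-SVP with the median added, as in eight of ten or more of these steps. On this step itself 41.0 kcal/mol with the median added gives 40.7 kcal/mol, 0.5 kcal/mol from the 41.2 kcal/mol at B3LYP-D3(BJ)/def2-SVP: within that allowance.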